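Here is the drawing behind the first thought: `C1CCC1[N:1](C)C(C)(c1[nH]c2cccc(C(=O)N)c2n1)C.[CH2:3](C=C)[Br:4]>>C=C[CH2:3][N@@+:1](C)(C1CCC1)C(C)(C)c1nc2c(C(N)=O)cccc2[nH]1.[Br-:4]`. The forecaster thought at once of the lone pair on N1, which should attack C3 and drive bromide off. As drawn, the step is a substitution of halide by a tertiary amine.

On the left, N1 is a neutral nitrogen bearing a methyl group, a cyclobutyl ring and a carbon with two methyl groups and the benzimidazole ring. That ring system carries a primary amide group and an N-H group. C3 is the methylene carbon of the allyl bromide, bonded to the vinyl group and to Br4. On the right, N1 has four carbon neighbours and a positive charge, and Br4 stands alone as bromide. N1-C3 forms and C3-Br4 breaks. No other bond changes as drawn, and the ring system and the amide group look the same on both sides.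

The forecaster reasoned that making an ion pair from two neutral partners would make the separation of charge costly. It expected the vinyl group next to C3 to ease the barrier by stabilising the transition state. It thought that the substituents on N1 would work against that. It argued that quaternizing so heavily substituted a nitrogen would raise the barrier. The forecaster reasoned that this load should also keep N1-C3 somewhat long at the saddle point. It pictured a late transition state with much of the charge developed. C3-Br4 should be stretched well beyond its normal length there. N1-C3 should be fairly advanced even so.

Now the calculation. How high is the climb? OrbMol v2 (a neural network potential) produced both energies and geometries. The scale is gas-phase free energy (1 atm, 298 K, low modes treated after Grimme), from the complex of both partners, save where noted. For this one step the calculation reports a barrier that comes to 34.1 kcal/mol. The blind forecast of 25.0 kcal/mol for the barrier proved 9.1 kcal/mol too low. The path was traced from a single initial conformer.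

Charges and Wiberg bond orders were taken from GFN2-xTB. What do the two partners do with charge? The substrate has given up charge at the transition state, and the allyl bromide has taken up charge at the transition state. And how far have the two bonds come? The optimised structure has N1-C3 with a bond order of 0.30 in the transition state, next to C3-Br4 with a bond order of 0.46.

Now the lengths, with the carbon-bromine bond to begin with. The calculation yields C3-Br4 measuring 1.97 Å in the path's first minimum, against C3-Br4 measuring 2.57 Å at the saddle. The forecast of 2.60 Å for C3-Br4 ended up 0.03 Å too long.

Then the bond to nitrogen. The computed structures have N1-C3 measuring 1.53 Å at the path's product end and N1-C3 measuring 2.09 Å at the transition state. The forecast of 2.10 Å for N1-C3 came out 0.01 Å too long. The potential approximates ωB97M-V in def2-TZVPD.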